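`c1n[c:3](C2CC2)[n:5][n:2][cH:6]1.CC(C)(Br)[C:9]#[CH:8]`

Two bonds have to be made, C6-C8 and C3-C9, and two have to be broken, C6-N2 and N5-C3, on the way through `c1n[c:3](C2CC2)[n:5][n:2][cH:6]1.CC(C)(Br)[C:9]#[CH:8]>>CC(C)(Br)[c:9]1[c:3](C2CC2)nc[cH:6][cH:8]1.[N:5]#[N:2]`. Start with the ring: `[cH:6]1cn[c:3](C2CC2)[n:5][n:2]1` is a six-membered ring with three nitrogens. C3 carries the cyclopropyl group, and N5 links it through N2 to C6. The alkyne `[CH:8]#[C:9]C(C)(C)Br` offers C8, the end carbon with its hydrogen, and C9, which carries a carbon bearing bromine and two methyl groups. C6 bonds to C8 and C3 bonds to C9. N5 and N2 leave the ring as `N#N`. What stays behind is `CC(C)(Br)c1cccnc1C1CC1`, a six-membered ring with one nitrogen.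

How high is the pass on this route? Does that height depend on where the count starts, on the method, or on the solvent?

The step drawn here, read from left to right, is a Diels-Alder reaction of a triazine or pyridazine with an alkyne in which dinitrogen leaves in the same kinetic step. From the saddle point the path followed at this level leads down to the aromatic ring and dinitrogen and passes the bicyclic adduct's geometry without stopping at a minimum.

One note on the count: what follows is electronic energy at ωB97M-V/def2-TZVP on geometries from B3LYP-D3(BJ)/def2-SVP in the gas phase, with each barrier counted from the separated molecules, wherever nothing else is named. The calculation puts the step behind a barrier of 29.0 kcal/mol in electronic energy above the separated molecules at ωB97M-V/def2-TZVP//B3LYP-D3(BJ)/def2-SVP in the gas phase.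

The two partners also meet in a complex at the reactant end of the path, and a chemist can start the count there. That start gives a barrier of 35.3 kcal/mol in electronic energy above the complex of the two partners at ωB97M-V/def2-TZVP//B3LYP-D3(BJ)/def2-SVP in the gas phase. How far apart do the two starting points lie with the method used for the structures? Counted from the complex of the two partners the barrier in electronic energy at B3LYP-D3(BJ)/def2-SVP in the gas phase is 8.8 kcal/mol higher than counted from the separated molecules. Keep basis-set superposition in mind: with a double-zeta basis, partners that sit close use each other's basis functions, so the complex and the saddle point both come out a few kcal/mol too low relative to the separated molecules.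

Now the method. Hold the structures still and change only the way the energy is worked out. One set of structures, the saddle point and the minima on both sides as optimised at B3LYP-D3(BJ)/def2-SVP, gives a barrier in electronic energy above the separated molecules in the gas phase of 23.3 kcal/mol at B3LYP-D3(BJ)/def2-SVP, 32.5 kcal/mol at B3LYP/6-31G(d), 21.7 kcal/mol at B3LYP-D3(BJ)/6-31G(d), 26.3 kcal/mol at M06-2X/6-31G(d) and 29.0 kcal/mol at ωB97M-V/def2-TZVP. Three of these values also come as a shift against the method of the geometries. From B3LYP-D3(BJ)/def2-SVP to B3LYP/6-31G(d)//B3LYP-D3(BJ)/def2-SVP the barrier, counted from the separated molecules, rises by 9.2 kcal/mol; both barriers are in electronic energy in the gas phase. Next, from B3LYP-D3(BJ)/def2-SVP to B3LYP-D3(BJ)/6-31G(d)//B3LYP-D3(BJ)/def2-SVP the barrier, counted from the separated molecules, falls by 1.6 kcal/mol; both barriers are in electronic energy in the gas phase. And from B3LYP-D3(BJ)/def2-SVP to M06-2X/6-31G(d)//B3LYP-D3(BJ)/def2-SVP the barrier, counted from the separated molecules, rises by 3.0 kcal/mol; both barriers are in electronic energy in the gas phase.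

Last comes the solvent, a choice every chemist has to make for a reaction like this one. Going from the gas phase to a conductor-like polarizable continuum model of acetonitrile at B3LYP-D3(BJ)/def2-SVP, in electronic energy, moves the barrier, counted from the separated molecules, by 0.8 kcal/mol: the two values count as about the same. For the second solvent, going from the gas phase to a conductor-like polarizable continuum model of toluene at B3LYP-D3(BJ)/def2-SVP, in electronic energy, moves the barrier, counted from the separated molecules, by 0.5 kcal/mol: the two values count as about the same. Going from the gas phase to the SMD (solvation model based on density) continuum model of acetonitrile at B3LYP-D3(BJ)/def2-SVP, in electronic energy, raises the barrier, counted from the separated molecules, by 1.6 kcal/mol. And for the second solvent again, going from the gas phase to the SMD (solvation model based on density) continuum model of toluene at B3LYP-D3(BJ)/def2-SVP, in electronic energy, raises the barrier, counted from the separated molecules, by 2.1 kcal/mol.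

Where does the step lead, once the pass is crossed?

The step has a reaction energy that comes to -90.0 kcal/mol in electronic energy between the minima at the two ends of the path at ωB97M-V/def2-TZVP//B3LYP-D3(BJ)/def2-SVP in the gas phase. The calculation also has a reaction energy that comes to -86.4 kcal/mol in electronic energy between the minima at the two ends of the path at B3LYP-D3(BJ)/def2-SVP in the gas phase.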